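`C/[N+:5]([CH2-:2])=[CH:6]/C#N.CC(C)(C)[C:3]#[CH:4]`

How do C6-C4 and C2-C3 get made in `C/[N+:5]([CH2-:2])=[CH:6]/C#N.CC(C)(C)[C:3]#[CH:4]>>CC(C)(C)[C:3]1=[CH:4][C@H:6](C#N)[N:5](C)[CH2:2]1`, and how high is the barrier to making them?

The step drawn here, read from left to right, is a 1,3-dipolar cycloaddition of an azomethine ylide to an alkyne.

Take the two molecules in turn. The ylide `[CH2-:2]/[N+:5](C)=[CH:6]\C#N` has a chain of three atoms: C2, N5 and C6. C2 is a methylene end carrying the formal negative charge. N5 carries the formal positive charge and a methyl group, and it is double-bonded to C6. C6 bears one hydrogen and a cyano group. The alkyne `[CH:4]#[C:3]C(C)(C)C` has a triple bond between C3 and C4: C3 bears a tert-butyl group, and C4 is the terminal carbon with one hydrogen.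

Two new bonds are needed, and none breaks as drawn. C6-C4 forms between the cyano-bearing end of the ylide and the terminal alkyne carbon. C2-C3 forms between the methylene end and the carbon with the tert-butyl group. The product `C[N:5]1[CH2:2][C:3](C(C)(C)C)=[CH:4][C@@H:6]1C#N` has a new five-membered ring of C2, C3, C4, C6 and N5. C4-C3 is a double bond in that ring, N5 is neutral with a single bond to C6, and C6 is a stereocentre.

In this class two molecules meet at the saddle point; its barriers here are measured from the separated molecules, at B3LYP-D3(BJ)/def2-SVP, gas phase, on that level's own geometries and harmonic frequencies. To the electronic barrier is added the change in zero-point energy, the energy that a molecule's vibrations keep even at absolute zero. +1.3 kcal/mol: that is the correction of this step, whose barrier is 2.6 kcal/mol in electronic energy and 3.9 kcal/mol with zero-point energy. 56 steps of the class are counted: their median correction is +1.2 kcal/mol, and four of five run from +0.9 kcal/mol to +1.5 kcal/mol; this step's correction lies inside that range. A margin of 0.3 kcal/mol around the electronic barrier plus 1.2 kcal/mol took in at least four in five of these steps: keep it for a further step. Here: 3.8 kcal/mol by the sum, 3.9 kcal/mol by the calculation: 0.1 kcal/mol apart, inside the margin.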